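`COC(=O)[C:3]1=[C:8](c2cccnc2)[N:1](C)[C:6](=[O:2])[C:5]1=[O:10]>>COC(=O)[C:3](/[C:8](c1cccnc1)=[N:1]/C)=[C:5]=[O:10].[C-:6]#[O+:2]`

`COC(=O)[C:3]1=[C:8](C(F)(F)F)[N:1](C)[C:6](=[O:2])[C:5]1=O>>COC(=O)[C:3](/[C:8](C(F)(F)F)=[N:1]/C)=[C:5]=O.[C-:6]#[O+:2]`

The two reactions shown share their class: either one, taken from left to right as drawn, is a loss of carbon monoxide from a pyrrole-2,3-dione to an imidoylketene.

Both reactions start from the same frame: a five-membered ring of N1, C6, C5, C3 and C8, with a methyl group on N1, a methyl ester on C3 and a carbonyl group on each of C5 and C6. In the 3-pyridyl member and in the trifluoromethyl member alike, the left-hand side is one ring compound and the right-hand side is two molecules: carbon monoxide, made up of C6 and O2, and an open-chain imidoylketene. N1-C6 breaks and C6-C5 breaks, and the ring is gone on the right-hand side. Between atoms that are unconnected on the left-hand side, no bond forms. N1-C8 rises to a double bond. C3-C8 drops to a single bond. C5-C3 rises to a double bond, and this is the ketene end of the chain. C6-O2, a double bond on the left-hand side, is the triple bond of carbon monoxide on the right-hand side.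

The one group that is changed stands on C8: a pyridine ring joined through a ring carbon in the 3-pyridyl member, a carbon bearing three fluorines in the trifluoromethyl member. On both sides, then, it sits directly on an atom whose bonds change. On the left-hand side, C8 is the ring carbon between N1 and C3, and C6 lies two bonds from C8 through N1. On the right-hand side, C8 is the carbon of the N1-C8 double bond, next to C3, and the group is part of the imidoylketene.

Neither the kind of energy nor the level changes: each number is an electronic reaction energy at B3LYP-D3(BJ)/def2-SVP; the structures of reactants and products were optimised once, in the gas phase, and both media use them; lower means further towards the negative; at 1.0 kcal/mol or less apart, two reaction energies are too close to call; a reaction energy is, for both members, the difference between the separate, relaxed molecules of the two sides, left-hand side subtracted from right-hand side.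

The 3-pyridyl member's reaction energy in the gas phase amounts to 40.0 kcal/mol, the trifluoromethyl member's to 35.2 kcal/mol, so that the trifluoromethyl member lies 4.8 kcal/mol lower.

In a conductor-like polarizable continuum model of toluene the 3-pyridyl member shows a reaction energy of 42.6 kcal/mol, the trifluoromethyl member one of 37.2 kcal/mol: the trifluoromethyl member is lower in reaction energy by 5.4 kcal/mol.

On paper, the trifluoromethyl member's reaction forwards and the 3-pyridyl member's backwards add up to an exchange, whose energy is the trifluoromethyl member's reaction energy less the 3-pyridyl member's.

Putting the conductor-like model of toluene in place of the gas phase shifts the 3-pyridyl member's reaction energy by +2.6 kcal/mol and the trifluoromethyl member's by +2.0 kcal/mol: the difference goes from -4.8 kcal/mol to -5.4 kcal/mol, a change of 0.6 kcal/mol.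

From 158 reactions of this class 252 pairs were formed and counted: signs aside, the median is 2.4 kcal/mol for a reaction energy's shift and 0.4 kcal/mol for a difference's change, and 0.8 kcal/mol bounds the change in eight pairs out of ten; ranking is possible in the gas phase for 196 pairs: in the conductor-like model of toluene the ranking comes out the same in 182, opposite in none, too close to call in 14; this pair is one of the pairs counted for the class.

For a pair of the class that was not counted, carry the difference in the gas phase over unchanged; eight times out of ten the difference in the conductor-like model of toluene lies within 0.8 kcal/mol of that; the ranking is kept in 182 of 196 ranked pairs; a difference changes by 0.4 kcal/mol in the median, a reaction energy on its own shifts by 2.4 kcal/mol: at least twice as much; the counts compare one setting with the other and give no verdict on the continuum model.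

Carried over unchanged, this pair's difference would be off by 0.6 kcal/mol, within the 0.8 kcal/mol allowed; in the gas phase as in the conductor-like model of toluene, the lower reaction energy belongs to the trifluoromethyl member.

How often such an estimate holds was counted on some computed cases of the class; for further cases it may hold less often.

B3LYP-D3(BJ)/def2-SVP puts the gas-phase reaction energies too high: on the same geometries ωB97M-V/def2-TZVP gives +29.0 kcal/mol for the 3-pyridyl member and +24.4 kcal/mol for the trifluoromethyl member.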